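What could the forecaster see, and what not? It saw the structures, the bonds that change, the level and the medium; it saw no number of the calculation. The step as drawn: `CC(=O)C[N:5]1CCCC1.[CH3:6][Br:4]>>CC(=O)C[N+:5]1([CH3:6])CCCC1.[Br-:4]`. The step drawn here, read from left to right, is a Menshutkin reaction (an amine with an alkyl halide). Partner A is `CC(=O)C[N:5]1CCCC1`, which bears N5, and partner B is `[CH3:6][Br:4]`, which bears Br4 and C6. Partner A is built on a five-membered ring, and a side chain with a ketone group stands on the ring nitrogen. That nitrogen is N5. Partner B is a methyl group bonded to bromine, with C6 as its carbon. The new bond N5-C6 forms, and C6-Br4 breaks.

What can be reasoned from that much? How good is the nitrogen, to begin with? The forecaster reasoned that N5 would attack C6 from the back side. It reasoned that the ring should leave the lone pair on N5 accessible. It thought that the ketone arm would draw electron density away through the methylene and make N5 somewhat less nucleophilic. And the other partner? The forecaster expected an easy approach to the methyl carbon. The forecaster judged that bromide should leave well. What barrier should come of that? The forecaster concluded that the barrier should be one for a good amine somewhat weakened by its ketone arm. And the shape at the top? The forecaster pictured a central transition state, with C6-Br4 stretched and N5-C6 partly formed. It guessed one length for each of these two bonds.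

How many stages must be reckoned with? The path has a single stage, and the saddle point carries a single imaginary frequency of 455i cm-1. Which motion is that? Of the stretching of the two forming and breaking bonds in the imaginary mode, N5-C6 makes up 58%.

How far must the breaking bond stretch to get there? The calculation finds a C6-Br4 distance of 1.98 Å at the reactant end of the path and a C6-Br4 distance of 2.34 Å at the transition state. The forecast of 2.48 Å for C6-Br4 is 0.14 Å longer than the calculated value and counts as a hit. And the bond that forms? The optimised structures have an N5-C6 distance of 1.51 Å at the product end of the path and an N5-C6 distance of 2.22 Å at the transition state. The forecast of 2.10 Å for N5-C6 is 0.12 Å shorter than the calculated value and counts as a hit.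

A second measure needs its terms fixed: by bond order is meant the Wiberg bond order in the IAO basis, by charge the IAO charge, at B3LYP-D3(BJ)/ma-def2-SVP (with p functions on hydrogen). How far has each bond come? The saddle point has a bond order of 0.31 for N5-C6 at the transition state and a bond order of 0.59 for C6-Br4. N5-C6 has made 31% of its change in bond order, and C6-Br4 has made 39% of its change in bond order. On average the two forming and breaking bonds stand at 35% of their change in bond order. On the position of the saddle point along the path, the blind forecast that the transition state would be central does not hold: the transition state is early.

Where has the charge gone by that point? Partner A has given up 0.26 e of charge at the transition state, and partner B has taken up 0.26 e of charge at the transition state. Br4 carries -0.14 e on Br4 at the reactant end of the path, and then -0.53 e on Br4 at the transition state. N5 carries -0.26 e on N5 at the reactant end of the path, and then -0.15 e on N5 at the transition state. Which pairing of orbitals lies nearer? The gap from the HOMO of partner A to the LUMO of partner B at B3LYP-D3(BJ)/ma-def2-SVP (with p functions on hydrogen), 5.0 eV, is smaller than the gap from the HOMO of partner B to the LUMO of partner A at B3LYP-D3(BJ)/ma-def2-SVP (with p functions on hydrogen), 7.0 eV.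

Energies need a convention: barriers are counted from the separated molecules; unless something else is named they are given in enthalpy, in a conductor-like polarizable continuum model of acetonitrile, at ωB97M-V/def2-TZVP//B3LYP-D3(BJ)/ma-def2-SVP (with p functions on hydrogen); the geometries were optimised in that medium too. What does the shape of the saddle point cost each partner? The electronic distortion energy of partner A at B3LYP-D3(BJ)/ma-def2-SVP (with p functions on hydrogen) in a conductor-like polarizable continuum model of acetonitrile, 1.9 kcal/mol, is smaller than that of partner B, 15.2 kcal/mol. And what do the two distorted partners give back when they meet? The saddle point has an electronic interaction energy of -11.6 kcal/mol between the two distorted partners at the transition state at B3LYP-D3(BJ)/ma-def2-SVP (with p functions on hydrogen) in a conductor-like polarizable continuum model of acetonitrile. Does the medium matter to the height? Going from the gas phase to a conductor-like polarizable continuum model of acetonitrile at B3LYP-D3(BJ)/ma-def2-SVP (with p functions on hydrogen), both on the geometries optimised in a conductor-like polarizable continuum model of acetonitrile, in electronic energy, lowers the barrier, counted from the separated molecules, by 6.7 kcal/mol. How does the whole step end? It closes with a reaction energy of -18.2 kcal/mol in enthalpy between the separate, relaxed molecules of the two sides at ωB97M-V/def2-TZVP//B3LYP-D3(BJ)/ma-def2-SVP (with p functions on hydrogen) in a conductor-like polarizable continuum model of acetonitrile.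

How high, then, is the barrier, and how far do the functionals spread? On the geometries optimised at B3LYP-D3(BJ)/ma-def2-SVP (with p functions on hydrogen), the saddle point's and those of the minima on both sides, the barrier in enthalpy above the separated molecules in a conductor-like polarizable continuum model of acetonitrile comes to 6.8 kcal/mol at B3LYP-D3(BJ)/ma-def2-SVP (with p functions on hydrogen), 11.5 kcal/mol at M06-2X/def2-TZVP, 10.4 kcal/mol at PBE0-D3(BJ)/def2-TZVP, 12.6 kcal/mol at ωB97X-D/def2-TZVP and 12.3 kcal/mol at ωB97M-V/def2-TZVP. The blind forecast of 22.5 kcal/mol for the barrier in enthalpy above the separated molecules at ωB97M-V/def2-TZVP//B3LYP-D3(BJ)/ma-def2-SVP (with p functions on hydrogen) in a conductor-like polarizable continuum model of acetonitrile lies 10.2 kcal/mol over the calculated value.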